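Bonds to be made and broken stand in the labels of `O=C[NH:3][CH:2]1C[CH2:1]1>>O=C[NH+:3]=[C-:2]C[CH3:1]`: C1-H2 forms, C2-H2 and C2-C1 break. What changes in this step is this: a carbon-hydrogen bond forms, a carbon-carbon bond breaks, a carbon-hydrogen bond breaks and a carbon-nitrogen single bond becomes a double bond; the class of this step holds steps that start from one molecule, taken from two public data sets and computed anew, that share one pattern of such changes with it. Membership goes by the changing bonds and by which of them share an atom, not by what else the molecule bears; the largest member has 10 non-hydrogen atoms. The reactant is a formamide: its nitrogen N3 bears a formyl group, one hydrogen and a cyclopropyl ring. Within that ring, C2 is the carbon attached to N3, and its other bonds go to H2, to the methylene carbon C1 and to the third ring carbon, an unlabelled methylene. C1 bears two hydrogens and is bonded to C2 and to that same unlabelled carbon. H2 is the one named atom that changes its partner: it is bonded to C2 in the reactant and to C1 in the product. At the saddle point, three of the four named atoms form a ring, and the remaining labelled atom lies outside it. The product is an open chain in which the cyclopropane ring is gone. C1 is now a terminal methyl carbon, with the former H2 as its third hydrogen, and is joined through the unlabelled methylene carbon to C2. C2 bears no hydrogen and carries a formal negative charge, and N3-C2 rises to a double bond. N3 carries a formal positive charge, and the two formal charges cancel over the molecule.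
The two barriers told here count from the minimum at the reactant end of the path; in this class one molecule passes through the saddle point; all at B3LYP-D3(BJ)/def2-SVP, geometries and harmonic frequencies too, as an ideal gas at 298.15 K and 1 atm. Three terms lead from the electronic barrier to the free energy of activation: zero-point energy, thermal enthalpy, and minus the temperature times the entropy, each as a change. The electronic barrier of this step, 59.4 kcal/mol, becomes 56.0 kcal/mol in free energy: the correction amounts to -3.4 kcal/mol. 89 steps of the class are counted: their median correction is -5.5 kcal/mol, and four of five run from -6.4 kcal/mol to -4.3 kcal/mol; this step's correction lies over that range. With only the electronic barrier of a further step in hand: take off 5.5 kcal/mol, keep 1.2 kcal/mol as margin; at least four of five counted steps lay inside. For this step the median correction gives 53.9 kcal/mol, the computed barrier 56.0 kcal/mol: a gap of 2.1 kcal/mol, outside the margin.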